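The carbons of the reacting ring carry their labels in `Fc1cccc([C:3]2=[CH:9][CH2:10][CH:2]=[CH:11][CH2:6]2)c1>>Fc1cccc(-[c:3]2[cH:9][cH:10][cH:2][cH:11][cH:6]2)c1.[H][H]`, and each departing hydrogen is named after its carbon: H10-H6 forms, while H10-C10 and C6-H6 break. The step drawn here, read from left to right, is a loss of dihydrogen from a cyclohexa-1,4-diene to an arene.

Where do the two departing hydrogens sit? The six-membered ring of the reactant has two methylene carbons, C10 and C6, facing each other across the ring, and each carries two hydrogens. H10 is one of those on C10, H6 one of those on C6. They leave as one molecule, the second product beside the arene `Fc1cccc(-c2ccccc2)c1`.

What surrounds these two carbons? C10 stands between C9 and C2, each a ring carbon with one hydrogen. C6 stands between C11, which also carries one hydrogen, and C3, which carries none.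

What does C3 carry? It bears a fluorophenyl group, with the fluorine meta to the link between the two rings.

What becomes of the ring bonds? C10-C9, C10-C2, C3-C6 and C6-C11 are drawn single in the diene and gain double-bond character in the arene. C9-C3 and C11-C2 are the two double bonds of the diene, and in the arene they are aromatic ring bonds.

The zero of every barrier is the reactant at its lowest located minimum; nothing was optimised in a solvent model: the gas-phase geometries are kept, and the energy in such a model is computed on them as they are; every barrier here is an electronic energy at B3LYP-D3(BJ)/def2-SVP. For this step a barrier of 46.3 kcal/mol in the gas phase stands beside one of 46.0 kcal/mol in a conductor-like polarizable continuum model of acetonitrile, and the shift is -0.3 kcal/mol. With 117 steps of this class counted, the median of the shifts is -0.3 kcal/mol, and -0.5 kcal/mol to -0.1 kcal/mol is the span of eight in ten; this step belongs to those counted and lies within that span. When a further step of the class is taken up, its barrier in the gas phase less 0.3 kcal/mol stands for the one in the conductor-like model of acetonitrile, plus or minus 0.2 kcal/mol, the span's greatest distance from the median; the margin tells how well the one medium's barrier can stand in for the other's, nothing on the continuum model's accuracy; with 0.2 kcal/mol of margin on 0.3 kcal/mol, eight cases of ten share the sign of the shift, while its size runs from -0.5 kcal/mol to -0.1 kcal/mol. Put to this step, the rule gives 46.3 kcal/mol less 0.3 kcal/mol, or 46.0 kcal/mol: to the tenth the barrier computed in the conductor-like model of acetonitrile; had nothing been taken off, 0.3 kcal/mol would lie between the two.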